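`CC(C)/[CH:2]=[S+:9]/[O-:6].c1cncc([C:1]#[CH:8])c1>>CC(C)[C@H:2]1[S:9][O:6][CH:8]=[C:1]1c1cccnc1`

`CC(C)/[CH:2]=[S+:9]/[O-:6].C[Si](C)(C)[C:1]#[CH:8]>>CC(C)[C@H:2]1[S:9][O:6][CH:8]=[C:1]1[Si](C)(C)C`

The pair shown is made of two reactions of a single class: from left to right as drawn, a 1,3-dipolar cycloaddition of a sulfine (a thiocarbonyl oxide) to an alkyne each time.

Swap one group and you have the other reaction: C1 of the alkyne carries a 3-pyridyl ring in the 3-pyridyl member and a trimethylsilyl group in the trimethylsilyl member. On the left-hand side of each reaction stand two molecules. One is the sulfine, with an isopropyl group on C2, C2 double-bonded to S9, and O6 on S9; S9 is drawn with a plus charge and O6 with a minus charge. The other is a terminal alkyne, with C1 triple-bonded to C8 and a hydrogen on C8. On the right-hand side stands one molecule, a five-membered ring running C2, S9, O6, C8, C1 and back to C2. Two bonds form, the same two in both members: C2-C1 and O6-C8. They close the ring. Nothing is cut in two as drawn; what is gone is multiple bonding and the charges. C2-S9 drops to a single bond, and C1-C8 is triple on the left and double on the right. The changed group sits directly on C1, one of the atoms whose bonds change. On the left-hand side it stands on the alkyne carbon; on the right-hand side it stands on the ring carbon bonded to C2 and C8.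

Reactants and products keep the structures optimised at B3LYP-D3(BJ)/def2-SVP, at whichever level their energy is computed; reaction energies are ranked with their signs, the more negative being the lower, and not ranked at 1.0 kcal/mol or less apart; gas phase and electronic energy are common to the four reaction energies; either member's reaction energy is a difference between the separate, relaxed molecules of the two sides: right-hand side less left-hand side.

At B3LYP-D3(BJ)/def2-SVP, -66.1 kcal/mol is computed as the reaction energy of the 3-pyridyl member, -62.8 kcal/mol as that of the trimethylsilyl member: a difference of 3.3 kcal/mol, and the 3-pyridyl member lies lower.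

At B3LYP-D3(BJ)/def2-TZVP the 3-pyridyl member shows a reaction energy of -46.2 kcal/mol, the trimethylsilyl member one of -42.8 kcal/mol; the two differ by 3.4 kcal/mol, with the 3-pyridyl member the lower.

Run the trimethylsilyl member's reaction forwards and the 3-pyridyl member's backwards, on paper: the energy of that exchange is the trimethylsilyl member's reaction energy less the 3-pyridyl member's.

On going from B3LYP-D3(BJ)/def2-SVP to B3LYP-D3(BJ)/def2-TZVP the reaction energy of the 3-pyridyl member shifts by +19.9 kcal/mol, the one of the trimethylsilyl member by +20.0 kcal/mol; with its sign, the difference is +3.3 kcal/mol before and +3.4 kcal/mol after the change, 0.1 kcal/mol apart.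

For this class the count runs over 566 pairs, which draw on 461 reactions: the median shift of a reaction energy is 18.9 kcal/mol in size, the median change of a difference 0.6 kcal/mol; eight in ten differences change by 1.3 kcal/mol or less; for the 435 pairs that can be ranked at B3LYP-D3(BJ)/def2-SVP, the ranking at B3LYP-D3(BJ)/def2-TZVP is the same in 389, reversed in none and too close to call in 46; this pair was itself counted.

For one more pair from the class, no correction is applied: the difference at B3LYP-D3(BJ)/def2-SVP is taken over at B3LYP-D3(BJ)/def2-TZVP, and eight times out of ten that misses by 1.3 kcal/mol or less; of the 435 ranked pairs the ranking survives in 389; the 0.6 kcal/mol of a difference compares with 18.9 kcal/mol for a reaction energy on its own: at least double; whether either level is right in itself, these counts do not say.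

In this pair the difference changes by 0.1 kcal/mol, within the rule's 1.3 kcal/mol; and the 3-pyridyl member keeps the lower reaction energy from B3LYP-D3(BJ)/def2-SVP to B3LYP-D3(BJ)/def2-TZVP.

How often such an estimate holds was counted on some computed cases of the class; for further cases it may hold less often.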